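In `[CH:6]#[N+:4][CH2-:9].CCC(=O)/[CH:5]=[CH:8]\C>>CCC(=O)[C@H:5]1[CH:6]=[N:4][CH2:9][C@H:8]1C` two new bonds have to be made, C6-C5 and C9-C8, and C5-C8 drops to a single bond. The step drawn here, read from left to right, is a 1,3-dipolar cycloaddition of a nitrile ylide to an alkene. The nitrile ylide is `[CH:6]#[N+:4][CH2-:9]`, and its chain of heavy atoms runs C6, N4, C9. As drawn, C6 carries one hydrogen and is triple-bonded to N4, N4 bears the formal positive charge, and C9 is a methylene end with the formal negative charge. The alkene is `CCC(=O)/[CH:5]=[CH:8]\C`. Its double bond joins C5 and C8. C5 carries the carbonyl carbon, which in turn bears the oxygen and an ethyl group, and C8 carries a methyl group. The double bond is drawn cis, with the carbonyl group and the methyl group on the same side. C6 has to reach C5 and C9 has to reach C8, so the chain C6, N4, C9 and the pair C5, C8 close into a ring. The ethyl group, the carbonyl group and the methyl group are drawn alike on both sides. The product is `CCC(=O)[C@H:5]1[CH:6]=[N:4][CH2:9][C@H:8]1C`. Its ring has five members, four carbons and one nitrogen, and the carbonyl group and the methyl group stand on neighbouring ring carbons. Inside the ring one double bond remains, between a carbon and the nitrogen.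

To follow these changes along the path, two conventions are needed. Throughout, the level is B3LYP-D3(BJ)/def2-SVP in the gas phase, the energies are given in electronic energy and a barrier is counted from the complex of the two partners, unless something else is named. Further, charges are IAO charges and bond orders are Wiberg bond orders in the IAO basis.

Where do the atom pairs C6-C5 and C9-C8 stand near the start of the stretch in which the bonds change? Once 2% of the stretch of the path in which the bonds change lies behind, the electronic energy at B3LYP-D3(BJ)/def2-SVP in the gas phase has come to 5.2 kcal/mol above the complex of the two partners; C6-C5 measures 2.83 Å (bond order 0.04), C9-C8 measures 2.77 Å (0.07). Where does the transition state lie? The transition state is reached at 33% of the stretch of the path in which the bonds change. How high does it stand? The calculation finds a barrier that comes to 9.2 kcal/mol in electronic energy above the complex of the two partners at B3LYP-D3(BJ)/def2-SVP in the gas phase. Beside it stands a barrier that comes to 10.7 kcal/mol in electronic energy above the complex of the two partners at ωB97M-V/def2-TZVP//B3LYP-D3(BJ)/def2-SVP in the gas phase. How far have the bond changes come there? Judged by how far the bond changes have come at the transition state, 24% on average (under 40% early, over 60% late), the transition state is early; the per cent of the stretch says where it lies on the way, which is another measure. Along the path the bonds change in one stage. The transition state has the shape called s-cis: the non-reacting carbonyl group on C5 has its oxygen on the same side of its bond to C5 as the double bond C5-C8.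

What do the atom pairs C6-C5 and C9-C8 look like near the close of the stretch? Once 97% of the stretch of the path in which the bonds change lies behind, the electronic energy at B3LYP-D3(BJ)/def2-SVP in the gas phase has come to 47.0 kcal/mol below the complex of the two partners; C6-C5 measures 1.71 Å (bond order 0.87), C9-C8 measures 1.59 Å (0.96). The path goes on beyond the point at 97% of that stretch: the energy there is still 12.4 kcal/mol above the minimum at the product end of the path. The step comes with a reaction energy that comes to -59.4 kcal/mol in electronic energy between the minima at the two ends of the path at B3LYP-D3(BJ)/def2-SVP in the gas phase. On the same geometries the more reliable ωB97M-V/def2-TZVP gives this step a reaction energy of -67.9 kcal/mol.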